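The structures of `COC(OC)[C:9]1=[CH:3][C:4](C)(C)[S:5][CH:6]=[CH:8]1>>COC(OC)/[C:9]([CH:3]=[C:4](C)C)=[CH:8]/[CH:6]=[S:5]` place two methyl groups on C4, the saturated ring carbon bonded to S5, and a dimethoxymethyl group on C9, which is joined to C4 through C3. The ring as drawn has six atoms: S5, C4, C3, C9, C8 and C6. Its two double bonds link C9 with C3 and C8 with C6, and S5 carries no substituent. On the right-hand side, C4 still bears both methyl groups, C9 still bears the dimethoxymethyl group, and the sulfur atom ends the chain at C6.

The step drawn here, read from left to right, is a six-electron ring opening of a 2H-thiopyran, in which the bond from sulfur to the saturated ring carbon breaks, to an open-chain thiocarbonyl compound with a cis middle double bond.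

Read from the two drawings, S5-C4 breaks. C4-C3 rises to a double bond, S5-C6 rises to a double bond, and C9-C8 rises to a double bond. Meanwhile C3-C9 drops to a single bond, and C8-C6 drops to a single bond.

From the structures one would expect two opposing influences on the energy of the open chain. The forecaster reasoned that the two methyl groups should help the opening, since they would decorate the new double bond. The forecaster reasoned that a carbon-sulfur double bond should be intrinsically weak, so the open chain would lie above the ring in electronic energy. The forecaster judged that the carbon-sulfur bond being broken should be weak. It reasoned that the barrier should still exceed the reaction energy, since the ring form should be favoured.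

How high, then, does the saddle point lie? Barriers are counted from the reactant at its lowest located minimum; unless something else is named they are given in electronic energy, in the gas phase, at ωB97M-V/def2-TZVP//B3LYP-D3(BJ)/def2-SVP. For this opening the calculation arrives at a 30.4 kcal/mol barrier in electronic energy above the reactant at its lowest located minimum at ωB97M-V/def2-TZVP//B3LYP-D3(BJ)/def2-SVP in the gas phase. The blind forecast of 27.0 kcal/mol for the barrier in electronic energy above the reactant at its lowest located minimum at ωB97M-V/def2-TZVP//B3LYP-D3(BJ)/def2-SVP in the gas phase came out 3.4 kcal/mol too low.

The path has a starting point of its own, and from there the count yields a 30.4 kcal/mol barrier in electronic energy above the minimum at the reactant end of the path at ωB97M-V/def2-TZVP//B3LYP-D3(BJ)/def2-SVP in the gas phase.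

The next variable is the method applied to the stationary points. With the saddle point and the minima on both sides kept as optimised at B3LYP-D3(BJ)/def2-SVP, the barrier in electronic energy above the reactant at its lowest located minimum in the gas phase comes to 22.1 kcal/mol at B3LYP-D3(BJ)/def2-SVP, 21.1 kcal/mol at B3LYP/6-31G(d), 28.9 kcal/mol at M06-2X/def2-TZVP, 28.1 kcal/mol at ωB97X-D/def2-SVP and 30.4 kcal/mol at ωB97M-V/def2-TZVP. Three comparisons start from the method that produced the geometries. Set against B3LYP-D3(BJ)/def2-SVP, B3LYP/6-31G(d)//B3LYP-D3(BJ)/def2-SVP moves the barrier, counted from the reactant at its lowest located minimum, by 1.0 kcal/mol, which counts as about the same, both in electronic energy in the gas phase. Set against B3LYP-D3(BJ)/def2-SVP, M06-2X/def2-TZVP//B3LYP-D3(BJ)/def2-SVP raises the barrier, counted from the reactant at its lowest located minimum, by 6.8 kcal/mol, both in electronic energy in the gas phase. Set against B3LYP-D3(BJ)/def2-SVP, ωB97X-D/def2-SVP//B3LYP-D3(BJ)/def2-SVP raises the barrier, counted from the reactant at its lowest located minimum, by 6.0 kcal/mol, both in electronic energy in the gas phase.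

Four continuum treatments of the surrounding medium remain to be considered, two for each solvent. Going from the gas phase to a conductor-like polarizable continuum model of toluene at B3LYP-D3(BJ)/def2-SVP, in electronic energy, moves the barrier, counted from the reactant at its lowest located minimum, by 0.2 kcal/mol, which counts as about the same; going from the gas phase to the SMD (solvation model based on density) continuum model of toluene at B3LYP-D3(BJ)/def2-SVP, in electronic energy, moves the barrier, counted from the reactant at its lowest located minimum, by 0.4 kcal/mol, which counts as about the same. The pair for the second solvent reads in the same form: going from the gas phase to a conductor-like polarizable continuum model of acetonitrile at B3LYP-D3(BJ)/def2-SVP, in electronic energy, moves the barrier, counted from the reactant at its lowest located minimum, by 0.5 kcal/mol, which counts as about the same; going from the gas phase to the SMD (solvation model based on density) continuum model of acetonitrile at B3LYP-D3(BJ)/def2-SVP, in electronic energy, moves the barrier, counted from the reactant at its lowest located minimum, by 0.5 kcal/mol, which counts as about the same.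

What remains is where the step leads. The path ends at a reaction energy of 23.4 kcal/mol in electronic energy between the minima at the two ends of the path at ωB97M-V/def2-TZVP//B3LYP-D3(BJ)/def2-SVP in the gas phase. The geometry method alone yields a reaction energy of 17.1 kcal/mol in electronic energy between the minima at the two ends of the path at B3LYP-D3(BJ)/def2-SVP in the gas phase. The free molecules show a reaction energy of 18.9 kcal/mol in electronic energy between the separate, relaxed molecules of the two sides at ωB97M-V/def2-TZVP//B3LYP-D3(BJ)/def2-SVP in the gas phase. The blind forecast of 8.0 kcal/mol for the reaction energy in electronic energy between the separate, relaxed molecules of the two sides at ωB97M-V/def2-TZVP//B3LYP-D3(BJ)/def2-SVP in the gas phase came out 10.9 kcal/mol too low.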